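`CC[N:3]=[N+:2]=[N-:8].C[C:6](C=O)=[CH2:1]`

One group is exchanged, and nothing else. The group on C6 is formyl in `C=C(C)C=O` and methylsulfonyl in `C=C(C)S(C)(=O)=O`, and both alkenes meet the same partner, `CCN=[N+]=[N-]`. With labels on the reacting atoms, the formyl member is drawn as `CC[N:3]=[N+:2]=[N-:8].C[C:6](C=O)=[CH2:1]>>CC[N:3]1[N:2]=[N:8][CH2:1][C@@:6]1(C)C=O` and the methylsulfonyl member as `CC[N:3]=[N+:2]=[N-:8].CS(=O)(=O)[C:6](C)=[CH2:1]>>CC[N:3]1[N:2]=[N:8][CH2:1][C@@:6]1(C)S(C)(=O)=O`. In each, N3-C6 forms and N8-C1 forms, and the product holds a ring of five atoms: N3, N2, N8, C1 and C6. The exchanged group sits directly on C6, an atom that gains a bond; C1, the other carbon that gains a bond, is joined to C6 by the double bond.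

Before anything is claimed, what has to be known? Does the exchange touch the barrier at all, and by how much? Does it touch the bond at C6, the bond at C1, or both? And does it reach the end of the step?

Energies come first, and they need a convention: unless something else is named, barriers are counted from the separated molecules and given in electronic energy, in the gas phase, at ωB97M-V/def2-TZVP//B3LYP-D3(BJ)/def2-SVP. Between the pair, going from the formyl member to the methylsulfonyl member lowers the barrier in electronic energy above the separated molecules at ωB97M-V/def2-TZVP//B3LYP-D3(BJ)/def2-SVP in the gas phase by 2.5 kcal/mol, from 17.8 kcal/mol to 15.3 kcal/mol. An energy difference by itself leaves the atoms unplaced. A sceptic asks next where they stand at each transition state, bond by bond.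

The exchanged group sits on C6. The bond to examine is the one that C6 makes to N3. How long is N3-C6 in each member? In the optimised structures, N3-C6 at the transition state of the methylsulfonyl member, 2.13 Å, is shorter than that bond at the transition state of the formyl member, 2.18 Å. What about the bond at the other carbon, and how does it compare with N3-C6 inside each member? Here N8-C1 at the transition state of the formyl member, 2.02 Å, is shorter than N3-C6, 2.18 Å, and N8-C1 at the transition state of the methylsulfonyl member, 2.02 Å, is shorter than N3-C6, 2.13 Å.

Lengths are one measure of progress, and a careful reader wants a second: how much of its change in bond order each new bond has made. The bond orders are of Wiberg's kind, in the IAO basis, at B3LYP-D3(BJ)/def2-SVP. Set against each other, the two members are about the same in the N8-C1 distance, the share of its change in bond order that N3-C6 has made and the share of its change in bond order that N8-C1 has made, all at the transition state.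

Where, then, does the transition state stand on the path? The transition state is early in both members. And the end of the step? With the ring closed, the reaction energy in electronic energy between the separate, relaxed molecules of the two sides at ωB97M-V/def2-TZVP//B3LYP-D3(BJ)/def2-SVP in the gas phase for the methylsulfonyl member, -32.6 kcal/mol, is lower than that for the formyl member, -27.9 kcal/mol.

One question remains: is the difference between the members tied to a single level of theory? The same pair can be read at the level used for the geometries, where the barrier in electronic energy above the separated molecules at B3LYP-D3(BJ)/def2-SVP in the gas phase for the formyl member, 11.3 kcal/mol, is higher than that for the methylsulfonyl member, 6.1 kcal/mol.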